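`Cl[B:2](Cl)[CH2:3]/[CH:1]=[CH:7]/c1ccccn1>>Cl[B:2](Cl)[C@@H:7](c1ccccn1)[CH:1]=[CH2:3]`

`N#CC/[CH:7]=[CH:1]/[CH2:3][B:2](Cl)Cl>>N#CC[C@H:7]([CH:1]=[CH2:3])[B:2](Cl)Cl`

Taken from left to right as drawn, each of the two reactions is a 1,3-borotropic shift of an allylboron compound.

Single change between the two structures: the group on C7. The 2-pyridyl member carries a pyridine ring there, bound through the ring carbon next to the ring nitrogen; the cyanomethyl member carries a methylene with a cyano group on it. Left-hand side, both members: an allylboron compound, with B2 and its two chlorines on the methylene carbon C3, C3 singly bonded to C1, and C1 double-bonded to C7. Right-hand side, both members: B2 on C7, and C1 and C3 as a vinyl group ending in the methylene C3. C7 there bears B2, C1, the changed group and one hydrogen, and it is a stereocentre as drawn. Bonds, the same for both: the right-hand side has B2-C7, which the left-hand side lacks, and B2-C3 is gone. C3-C1 rises to a double bond and C1-C7 drops to a single bond. The changed group is on C7 on both sides, right on an atom whose bonds change. The ring nitrogen of the 2-pyridyl member and the cyano group of the cyanomethyl member stand one atom off, each with the attachment carbon between it and C7.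

Reactants and products keep the structures optimised at B3LYP-D3(BJ)/def2-SVP, at whichever level their energy is computed; a difference of 1.0 kcal/mol or less is too close to call; above that, the lower reaction energy is the more negative or less positive one; right-hand side less left-hand side, taken between the reactant and the product, each at its lowest located minimum: that is either member's reaction energy; neither the kind of energy nor the medium changes: each number is an electronic reaction energy in the gas phase.

The 2-pyridyl member's reaction energy at B3LYP-D3(BJ)/def2-SVP amounts to 6.3 kcal/mol, the cyanomethyl member's to 1.7 kcal/mol: the cyanomethyl member is lower in reaction energy by 4.6 kcal/mol.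

The reaction energies at ωB97M-V/def2-TZVP are 4.9 kcal/mol (the 2-pyridyl member) and 2.2 kcal/mol (the cyanomethyl member); the cyanomethyl member's reaction energy is the lower of the two, by 2.7 kcal/mol.

The difference, the cyanomethyl member's reaction energy less the 2-pyridyl member's, is what a formal exchange would cost or give: the cyanomethyl member's reaction forwards together with the 2-pyridyl member's backwards.

On going from B3LYP-D3(BJ)/def2-SVP to ωB97M-V/def2-TZVP the reaction energy of the 2-pyridyl member shifts by -1.4 kcal/mol, the one of the cyanomethyl member by +0.5 kcal/mol; the difference between the two changes by 1.9 kcal/mol, from -4.6 kcal/mol to -2.7 kcal/mol.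

For 130 counted pairs from 95 reactions of the class, this change of level shifts a reaction energy by 0.8 kcal/mol and the difference within a pair by 1.4 kcal/mol, median sizes; in eight pairs out of ten the difference changes by at most 2.2 kcal/mol; a lower member is named at B3LYP-D3(BJ)/def2-SVP in 105 pairs; at ωB97M-V/def2-TZVP that member stays lower in 97, gives way in none, and the call is too close in 8; the pairs counted for the class include this pair.

If a further pair from the class is to be judged, carry the difference at B3LYP-D3(BJ)/def2-SVP over unchanged; eight times out of ten the difference at ωB97M-V/def2-TZVP lies within 2.2 kcal/mol of that; of the 105 ranked pairs the ranking survives in 97; single reaction energies are shifted no more than differences in this class: 0.8 kcal/mol against 1.4 kcal/mol in the median; what is measured is the change of level, not the error of either level.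

Carried over unchanged, this pair's difference would be off by 1.9 kcal/mol, within the 2.2 kcal/mol allowed; the ranking is the same both times: the cyanomethyl member lies lower at B3LYP-D3(BJ)/def2-SVP and at ωB97M-V/def2-TZVP.

How often such an estimate holds was counted on some computed cases of the class; for further cases it may hold less often.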